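The bonds to be made in `C/[N+:2]([CH2-:6])=[CH:5]/[C:4](C)=O.N#CC[C:3]#[CH:7]>>C[N:2]1[CH2:6][C:3](CC#N)=[CH:7][C@H:5]1[C:4](C)=O` are two, C5-C7 and C6-C3, and nothing is drawn as breaking. C5 and C6 are the two ends of `[CH2-:6]/[N+:2](C)=[CH:5]\[C:4](C)=O`, joined through N2, which carries the formal positive charge, while C6 carries the formal negative one. C7 and C3 are the two carbons of the triple bond in `[CH:7]#[C:3]CC#N`. The two new bonds close one ring of five atoms, N2, C6, C3, C7 and C5, in the product `CC(=O)[C@@H]1C=C(CC#N)CN1C`.

One group is changed. In the reaction above, C5 bears an acetyl group, attached through C4. The second reaction keeps everything else and puts an ethyl group in its place: `[CH2-:6]/[N+:2](C)=[CH:5]\CC` meets the same `C#CCC#N`. The varied group stands directly on C5, an atom that gains a new bond. C6, the other atom of that molecule to gain one, lies two bonds away through N2.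

How high is the barrier in each member? How long is C5-C7, the bond at the atom carrying the group, at each transition state, and how long is C6-C3 at the other end? Where does each step finish?

Unless the sentence names something else, read every energy as electronic energy at ωB97M-V/def2-TZVP on geometries from B3LYP-D3(BJ)/def2-SVP in the gas phase and every barrier as measured from the separated molecules. Across the pair, from the acetyl member to the ethyl member the barrier in electronic energy above the separated molecules at ωB97M-V/def2-TZVP//B3LYP-D3(BJ)/def2-SVP in the gas phase goes down by 5.1 kcal/mol, from 3.5 kcal/mol to -1.6 kcal/mol.

By bond order is meant the Wiberg bond order in the IAO basis, at B3LYP-D3(BJ)/def2-SVP. The two saddle points can now be taken bond by bond. The transition state is early in both members. Start at the atom that carries the group. In the calculation, C5-C7 at the transition state of the ethyl member, 2.52 Å, is longer than that bond at the transition state of the acetyl member, 2.48 Å. For the share of bond order made there, the share of its change in bond order that C5-C7 has made at the transition state of the acetyl member, 20%, and that at the transition state of the ethyl member, 17%, are about the same.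

The same two questions go to C6-C3, at the other end of the new ring. C6-C3 at the transition state of the acetyl member, 2.32 Å, is shorter than that bond at the transition state of the ethyl member, 2.54 Å, and the share of its change in bond order that C6-C3 has made at the transition state of the acetyl member, 26%, is larger than that at the transition state of the ethyl member, 17%.

The two forming bonds can also be set against each other inside one member. C5-C7 at the transition state of the acetyl member, 2.48 Å, is longer than C6-C3, 2.32 Å. Turning to the ethyl member, C5-C7 at the transition state of the ethyl member, 2.52 Å, and C6-C3, 2.54 Å, are about the same, and C5-C7 and C6-C3 are about equally far along at the transition state of the ethyl member.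

At the product end of the path, the reaction energy in electronic energy between the separate, relaxed molecules of the two sides at ωB97M-V/def2-TZVP//B3LYP-D3(BJ)/def2-SVP in the gas phase for the ethyl member, -90.0 kcal/mol, is lower than that for the acetyl member, -74.3 kcal/mol. With the method of the geometries alone, the barrier in electronic energy above the separated molecules at B3LYP-D3(BJ)/def2-SVP in the gas phase for the acetyl member, 0.4 kcal/mol, is higher than that for the ethyl member, -4.6 kcal/mol.

And the C6-C3 distance at the transition state, does it go with the barrier?

In this pair the lower barrier in electronic energy above the separated molecules at ωB97M-V/def2-TZVP//B3LYP-D3(BJ)/def2-SVP in the gas phase goes with the longer C6-C3 distance at the transition state.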